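`Br[c:7]1[cH:6][cH:1]o[cH:3]1.N#C/[CH:9]=[CH:4]/C(F)(F)F`

Bonds to make, then. C1 and C3 each need a new bond, one to C4 and one to C9. C9-C4 drops to a single bond, C1-C6 and C7-C3 drop to single bonds, and C6-C7 rises to a double bond. Nothing breaks outright.

I look at the partners. In `Br[c:7]1[cH:6][cH:1]o[cH:3]1`, C7 carries the bromine and C6 stands between C7 and C1. C1 and C3 are the two ring carbons joined to the oxygen. In `N#C/[CH:9]=[CH:4]/C(F)(F)F`, C9 carries the cyano group and C4 the trifluoromethyl group.

Two pairings exist. C1 can bond to C9 while C3 bonds to C4: that is the para pairing, drawn here as `Br[c:7]1[cH:6][cH:1]o[cH:3]1.N#C/[CH:9]=[CH:4]/C(F)(F)F>>N#C[C@@H:9]1[C@H:1]2O[C@H:3]([C:7](Br)=[CH:6]2)[C@H:4]1C(F)(F)F`. C1 can bond to C4 while C3 bonds to C9: that is the meta pairing. Each pairing goes by two names, endo and exo, with the same bonds changing. Four paths, then: endo para to `N#C[C@H]1[C@H](C(F)(F)F)[C@@H]2O[C@H]1C=C2Br`, endo meta to `N#C[C@@H]1[C@@H](C(F)(F)F)[C@@H]2C=C(Br)[C@H]1O2`, exo meta to `N#C[C@H]1[C@H](C(F)(F)F)[C@@H]2C=C(Br)[C@H]1O2` and exo para to `N#C[C@H]1[C@H](C(F)(F)F)[C@H]2O[C@@H]1C=C2Br`. On each of them the reacting atoms form a ring of six atoms at the transition state.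

A word on my yardstick: by bond order is meant the Wiberg bond order in the IAO basis, at B3LYP-D3(BJ)/def2-SVP. How long are the new bonds at each transition state? How far has each one come? How high is each barrier?

I start with the endo para path. The optimised structure has C1-C9 at 2.31 Å and C3-C4 at 2.00 Å at the transition state of the endo para path. How far have they come? C1-C9 stands at 35% of its change in bond order, and C3-C4 stands at 53% of its change in bond order. Now I need energies. The level is ωB97M-V/def2-TZVP//B3LYP-D3(BJ)/def2-SVP in the gas phase and the energies are given in electronic energy, unless something else is named; a barrier is counted from the separated molecules. I write down a barrier of 14.8 kcal/mol in electronic energy above the separated molecules at ωB97M-V/def2-TZVP//B3LYP-D3(BJ)/def2-SVP in the gas phase on the endo para path.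

Next, the endo meta path, with the other pairing. Here I find C1-C4 at 2.05 Å and C3-C9 at 2.23 Å at the transition state of the endo meta path. On to bond order: C1-C4 stands at 50% of its change in bond order, and C3-C9 stands at 39% of its change in bond order. I write down a barrier of 16.1 kcal/mol in electronic energy above the separated molecules at ωB97M-V/def2-TZVP//B3LYP-D3(BJ)/def2-SVP in the gas phase on the endo meta path.

I keep that pairing and change the name to exo. The calculation finds C1-C4 at 2.03 Å and C3-C9 at 2.23 Å at the transition state of the exo meta path. Again bond order: C1-C4 stands at 51% of its change in bond order, and C3-C9 stands at 40% of its change in bond order. I note a barrier of 14.2 kcal/mol in electronic energy above the separated molecules at ωB97M-V/def2-TZVP//B3LYP-D3(BJ)/def2-SVP in the gas phase on the exo meta path.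

The exo para path remains. Its structure has C1-C9 at 2.29 Å and C3-C4 at 2.00 Å at the transition state of the exo para path. Once more bond order: C1-C9 stands at 36% of its change in bond order, and C3-C4 stands at 53% of its change in bond order. I note a barrier of 15.7 kcal/mol in electronic energy above the separated molecules at ωB97M-V/def2-TZVP//B3LYP-D3(BJ)/def2-SVP in the gas phase on the exo para path.

Now I set the four barriers side by side. Here, the exo meta path and the endo para path lie too close to name a winner. I put a number on that pair. The barrier in electronic energy above the separated molecules at ωB97M-V/def2-TZVP//B3LYP-D3(BJ)/def2-SVP in the gas phase of the endo para path and that of the exo meta path lie 0.6 kcal/mol apart, which counts as about the same. Across all four paths I note a range of 1.9 kcal/mol between the lowest and the highest value of the barrier in electronic energy above the separated molecules at ωB97M-V/def2-TZVP//B3LYP-D3(BJ)/def2-SVP in the gas phase in the series.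

I compare the two exo paths. The barrier in electronic energy above the separated molecules at ωB97M-V/def2-TZVP//B3LYP-D3(BJ)/def2-SVP in the gas phase on the exo meta path, 14.2 kcal/mol, is lower than that on the exo para path, 15.7 kcal/mol. Then the two endo paths. The barrier in electronic energy above the separated molecules at ωB97M-V/def2-TZVP//B3LYP-D3(BJ)/def2-SVP in the gas phase on the endo meta path, 16.1 kcal/mol, is higher than that on the endo para path, 14.8 kcal/mol. That leaves one pair with different pairings and different names. The barrier in electronic energy above the separated molecules at ωB97M-V/def2-TZVP//B3LYP-D3(BJ)/def2-SVP in the gas phase on the exo para path, 15.7 kcal/mol, and that on the endo meta path, 16.1 kcal/mol, are about the same.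

Now the structures, one question at a time. Which new bond is the shorter in each?
C3-C4 at the transition state of the endo para path, 2.00 Å, is shorter than C1-C9, 2.31 Å. C3-C9 at the transition state of the endo meta path, 2.23 Å, is longer than C1-C4, 2.05 Å. C1-C4 at the transition state of the exo meta path, 2.03 Å, is shorter than C3-C9, 2.23 Å. C3-C4 at the transition state of the exo para path, 2.00 Å, is shorter than C1-C9, 2.29 Å. For that last structure I add that at the transition state of the exo para path, C1-C9 is less advanced than C3-C4.

What about the products? I note a reaction energy on the endo para path of -19.7 kcal/mol in electronic energy between the separate, relaxed molecules of the two sides at ωB97M-V/def2-TZVP//B3LYP-D3(BJ)/def2-SVP in the gas phase. Then comes a reaction energy on the endo meta path of -19.0 kcal/mol in electronic energy between the separate, relaxed molecules of the two sides at ωB97M-V/def2-TZVP//B3LYP-D3(BJ)/def2-SVP in the gas phase. Next I have a reaction energy on the exo meta path of -18.6 kcal/mol in electronic energy between the separate, relaxed molecules of the two sides at ωB97M-V/def2-TZVP//B3LYP-D3(BJ)/def2-SVP in the gas phase. Finally there is a reaction energy on the exo para path of -18.1 kcal/mol in electronic energy between the separate, relaxed molecules of the two sides at ωB97M-V/def2-TZVP//B3LYP-D3(BJ)/def2-SVP in the gas phase.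

One question remains: where does each saddle point stand along its path? The transition state is central in all four paths.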